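Look with me at what the forecaster had in front of it: the structures, the bonds that change, the level and the medium, and what was asked. What it lacked was any number of the calculation. You get the same drawing now: `C[N-:4][N+:8]#[C:7]c1ccc([N+](=O)[O-])cc1.CC[C:2]#[CH:9]>>CC[c:2]1[n:4](C)[n:8][c:7](-c2ccc([N+](=O)[O-])cc2)[cH:9]1`. The step drawn here, read from left to right, is a 1,3-dipolar cycloaddition of a nitrile imine to an alkyne. Partner A is `C[N-:4][N+:8]#[C:7]c1ccc([N+](=O)[O-])cc1`, which bears N4, C7 and N8, and partner B is `[CH:9]#[C:2]CC`, which bears C2 and C9.

What can you read off? In partner A, N4 carries a methyl group and C7 carries a nitrophenyl ring, with N8 between them. In partner B, C2 carries an ethyl group and C9 carries a hydrogen. Two bonds form, C7-C9 and N4-C2. The product holds a five-membered ring.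

How did the forecaster reason from there? It reasoned that the new ring would make the step strongly exothermic, so the transition state should lie early. It expected both forming bonds to be still long at that point. The forecaster reasoned that C7 should be the more electrophilic end of partner A, with the nitro group pulling density out of the ring. It thought that C9 should be the more nucleophilic carbon of partner B. The forecaster concluded that C7-C9 should be the shorter of the two forming distances at the transition state, with N4-C2 the longer. How high should the barrier be? The forecaster reasoned that the nitro group should lower the empty orbital of partner A and improve the match with the filled orbital of partner B. It expected the lack of an activating group on partner B to work against that.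

Now open the calculation. The path runs in one stage, and the transition state carries a single imaginary frequency of 332i cm-1. What does that motion do to the two new bonds? Of the stretching of the two forming bonds in the imaginary mode, C7-C9 makes up 71%.

Next, the distances, one bond at a time. Between C7 and C9 the optimised structures have a C7-C9 distance of 1.42 Å at the product end of the path and a C7-C9 distance of 2.32 Å at the transition state. The forecast of 2.15 Å for C7-C9 is 0.17 Å shorter than the calculated value. Move over to the other new bond, where the same two points of the path give an N4-C2 distance of 1.37 Å at the product end of the path and an N4-C2 distance of 2.51 Å at the transition state. The forecast of 2.35 Å for N4-C2 is 0.16 Å shorter than the calculated value.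

How far have the bonds come by then? By bond order is meant the Wiberg bond order in the IAO basis, by charge the IAO charge, at B3LYP-D3(BJ)/def2-SVP. For the forming bonds you read a bond order of 0.22 for C7-C9 at the transition state and a bond order of 0.15 for N4-C2. The two triple bonds of the partners stand at a bond order of 2.02 for C7-N8 and a bond order of 2.65 for C9-C2. Put on a scale of progress, C7-C9 stands at 17% of its change in bond order, and N4-C2 stands at 12% of its change in bond order. The two forming bonds have made 15% of their change in bond order on average. The blind forecast that the transition state would be early holds: this is an early transition state.

What does reaching this point cost you? Energies come in now. What follows is enthalpy at ωB97M-V/def2-TZVP on geometries from B3LYP-D3(BJ)/def2-SVP in the gas phase, with each barrier counted from the complex of the two partners, wherever nothing else is named. Pulling both partners out of shape has its price: the electronic distortion energy of partner B at B3LYP-D3(BJ)/def2-SVP in the gas phase, 4.7 kcal/mol, is smaller than that of partner A, 10.3 kcal/mol. Against that price stands an electronic interaction energy of -11.1 kcal/mol between the two distorted partners at the transition state at B3LYP-D3(BJ)/def2-SVP in the gas phase. The frontier orbitals of the two partners come next, and the gap from the HOMO of partner B to the LUMO of partner A at B3LYP-D3(BJ)/def2-SVP, 4.5 eV, is smaller than the gap from the HOMO of partner A to the LUMO of partner B at B3LYP-D3(BJ)/def2-SVP, 7.0 eV. Over the whole path, the calculation arrives at a reaction energy that comes to -108.3 kcal/mol between the minima at the two ends of the path, in enthalpy at ωB97M-V/def2-TZVP//B3LYP-D3(BJ)/def2-SVP in the gas phase. Two barriers remain to be looked at. One is a 3.8 kcal/mol barrier above the separated molecules, in electronic energy at B3LYP-D3(BJ)/def2-SVP in the gas phase. The other is an 11.6 kcal/mol barrier above the complex of the two partners, in enthalpy at ωB97M-V/def2-TZVP//B3LYP-D3(BJ)/def2-SVP in the gas phase. The blind forecast of 14.0 kcal/mol for the barrier in enthalpy above the complex of the two partners at ωB97M-V/def2-TZVP//B3LYP-D3(BJ)/def2-SVP in the gas phase lies 2.4 kcal/mol over the calculated value.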